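Look at the two dienes as drawn, `[CH2:6]=[CH:1]/[CH:5]=[CH:2]/Cl` and `[CH2:6]=[CH:1]/[CH:5]=[CH:2]/C`, each meeting the same partner, `N#C/[CH:3]=[CH:4]/Cl`. What differs? One group: a chlorine in the chloro member, a methyl group in the methyl member. It sits on C2, an atom that gains a bond. Where does that bond go? C2-C3 forms to the carbon that carries the cyano group, and C6-C4 forms from the bare methylene end to the carbon that carries the partner's chlorine. So the changed group stands directly on a reacting atom, right beside a new bond.

What would you predict from the structures alone? The forecaster reasoned that the cyano group and the chlorine would pull density out of the partner's double bond. It expected such a partner to want a diene that pushes density into its terminus. The forecaster judged that methyl would be a clean donor. It thought that chlorine on C2 would give through its lone pairs and pull inductively, and that on balance the chloro diene would be the poorer partner. The forecaster expected the methyl member to have the lower barrier, and it put a size on the gap.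

Unless something else is named, an energy here is an electronic energy at ωB97M-V/def2-TZVP on geometries from B3LYP-D3(BJ)/def2-SVP in the gas phase, and a barrier is counted from the separated molecules. On the direction of the effect, the blind forecast that the methyl member would have the lower barrier holds: the barrier in electronic energy above the separated molecules at ωB97M-V/def2-TZVP//B3LYP-D3(BJ)/def2-SVP in the gas phase for the chloro member, 20.1 kcal/mol, is higher than that for the methyl member, 18.7 kcal/mol. Put as a single difference, the barrier in electronic energy above the separated molecules at ωB97M-V/def2-TZVP//B3LYP-D3(BJ)/def2-SVP in the gas phase of the chloro member lies 1.4 kcal/mol above that of the methyl member. As for the size of that gap, the blind forecast of 2.5 kcal/mol for the gap by which the methyl member would lie below the other, both barriers taken in electronic energy above the separated molecules at ωB97M-V/def2-TZVP//B3LYP-D3(BJ)/def2-SVP in the gas phase, came out 1.1 kcal/mol too large, which counts as a hit.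

Now go to the transition states. In each member the reacting atoms form a ring of six atoms, on the exo path. The charges are IAO charges and the bond orders are of Wiberg's kind, in the IAO basis, at B3LYP-D3(BJ)/def2-SVP. The changed group stands on C2. What charge does that atom carry there? The charge on C2 at the transition state of the methyl member, -0.07 e, is more positive than that at the transition state of the chloro member, -0.12 e. And the other reacting carbons, with the two forming bonds? The two members are about the same in the mean share of their change in bond order that the two forming bonds have made, the charge on C6, the charge on C4, the charge on C3 and the synchronicity, all at the transition state. Where on the path do the two transition states stand? The transition state is early in both members.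

Now follow the step to its end. C2-C3 and C6-C4 close a ring of six atoms, and C1-C5 rises to a double bond while C1-C6, C2-C5 and C3-C4 drop to single bonds, as you see in `N#C[C@H]1[C@H](Cl)CC=C[C@@H]1Cl` and `C[C@H]1C=CC[C@@H](Cl)[C@@H]1C#N`. How far down does each member go? The reaction energy in electronic energy between the separate, relaxed molecules of the two sides at ωB97M-V/def2-TZVP//B3LYP-D3(BJ)/def2-SVP in the gas phase for the methyl member, -48.0 kcal/mol, is lower than that for the chloro member, -46.7 kcal/mol. One comparison remains, and it returns to the barriers: the barrier in electronic energy above the separated molecules at B3LYP-D3(BJ)/def2-SVP in the gas phase for the methyl member, 12.6 kcal/mol, and that for the chloro member, 13.5 kcal/mol, are about the same.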